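What has to be known first is what sits on the reacting atoms, and the drawing can tell us that: `Cl/[CH:3]=[CH:5]\[CH:9]=[CH2:7].FC(F)C[CH:2]=[O:4]>>FC(F)C[C@H:2]1[C@@H:3](Cl)[CH:5]=[CH:9][CH2:7][O:4]1`. C3 carries the chlorine and C7 is the bare methylene end of the diene chain. C2 is the aldehyde carbon, with the difluoroethyl chain on it, and O4 is its oxygen. The step drawn here, read from left to right, is a hetero-Diels-Alder reaction of a diene with a heterodienophile. C3-C2 and C7-O4 form as new bonds. C5-C9 rises to a double bond. C3-C5 and C9-C7 each drop to a single bond, and C2-O4 drops to a single bond as well. The drawn product holds a six-membered ring.

What could one say of the energy from these structures alone? The forecaster reasoned that an aldehyde with no catalyst or acid to polarize it should react reluctantly. The forecaster thought the difluoroethyl group would lower the barrier a little. It reasoned that the chlorine on C3 would add to the cost at the forming C3-C2 bond. The forecaster concluded that the barrier should be high. The forecaster expected a clearly negative but modest reaction energy because the gain in bonding should be limited and the lost conjugation of the diene should cut into it.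

How high is the climb, then, and measured how? The terms need fixing before any figure means anything. Unless something else is named, an energy here is an electronic energy at ωB97M-V/def2-TZVP on geometries from B3LYP-D3(BJ)/def2-SVP in the gas phase and a barrier is counted from the separated molecules. The step carries a barrier of 31.4 kcal/mol at ωB97M-V/def2-TZVP//B3LYP-D3(BJ)/def2-SVP in the gas phase, in electronic energy, above the separated molecules. Concerning that height, the blind forecast of 28.0 kcal/mol for the barrier in electronic energy above the separated molecules at ωB97M-V/def2-TZVP//B3LYP-D3(BJ)/def2-SVP in the gas phase proved 3.4 kcal/mol too low.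

What if the count begins elsewhere? The minimum at the reactant end of the path is the complex of the two partners. The same saddle point carries a barrier of 31.7 kcal/mol at ωB97M-V/def2-TZVP//B3LYP-D3(BJ)/def2-SVP in the gas phase, in electronic energy, above the complex of the two partners. How far apart do the two zeros lie on the method that supplied the geometries? Counted from the complex of the two partners the barrier in electronic energy at B3LYP-D3(BJ)/def2-SVP in the gas phase is 2.7 kcal/mol higher than counted from the separated molecules. The depth of the complex is no sharp number here: in a double-zeta basis close partners borrow each other's basis functions, and that lowers both the complex and the transition state by a few kcal/mol against the separated molecules.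

A sceptic must also ask how much of the height belongs to the method chosen. For this comparison the geometries stay fixed. On the geometries optimised at B3LYP-D3(BJ)/def2-SVP, the saddle point's and those of the minima on both sides, the barrier in electronic energy above the separated molecules in the gas phase comes to 25.2 kcal/mol at B3LYP-D3(BJ)/def2-SVP, 29.6 kcal/mol at M06-2X/6-311+G(d,p), 26.9 kcal/mol at PBE0-D3(BJ)/def2-TZVP, 33.7 kcal/mol at ωB97X-D/def2-TZVP and 31.4 kcal/mol at ωB97M-V/def2-TZVP. The shifts can then be read one at a time. First, going from B3LYP-D3(BJ)/def2-SVP to PBE0-D3(BJ)/def2-TZVP//B3LYP-D3(BJ)/def2-SVP, in electronic energy in the gas phase, raises the barrier, counted from the separated molecules, by 1.7 kcal/mol. Next, going from B3LYP-D3(BJ)/def2-SVP to M06-2X/6-311+G(d,p)//B3LYP-D3(BJ)/def2-SVP, in electronic energy in the gas phase, raises the barrier, counted from the separated molecules, by 4.4 kcal/mol. Last, going from B3LYP-D3(BJ)/def2-SVP to ωB97X-D/def2-TZVP//B3LYP-D3(BJ)/def2-SVP, in electronic energy in the gas phase, raises the barrier, counted from the separated molecules, by 8.5 kcal/mol.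

Where does the step lead? The path ends with a reaction energy of -29.5 kcal/mol at ωB97M-V/def2-TZVP//B3LYP-D3(BJ)/def2-SVP in the gas phase, in electronic energy, between the minima at the two ends of the path. The two sides show a reaction energy of -29.8 kcal/mol at ωB97M-V/def2-TZVP//B3LYP-D3(BJ)/def2-SVP in the gas phase, in electronic energy, between the separate, relaxed molecules of the two sides. The same path also has a reaction energy of -26.2 kcal/mol at B3LYP-D3(BJ)/def2-SVP in the gas phase, in electronic energy, between the minima at the two ends of the path. The blind forecast of -16.0 kcal/mol for the reaction energy in electronic energy between the separate, relaxed molecules of the two sides at ωB97M-V/def2-TZVP//B3LYP-D3(BJ)/def2-SVP in the gas phase proved 13.8 kcal/mol too high.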